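In `C/[N:3]=[CH:7]/[CH:8]=[C:9](/c1ccc(Cl)cc1)[O:5][C:6](C)=O>>C[N:3](/[CH:7]=[CH:8]\[C:9](c1ccc(Cl)cc1)=[O:5])[C:6](C)=O`, N3-C6 forms. O5-C6 breaks. As drawn, from left to right, this step is a 1,5-shift of an acyl group from oxygen to nitrogen.

What is the reactant? It is a single molecule with no formal charge on any atom. N3 carries a methyl group and is double-bonded to C7. C7 bears one hydrogen and is singly bonded to C8. C8 also bears one hydrogen and is double-bonded to C9. C9 has two further substituents, a para-chlorophenyl ring and O5. The chain N3, C7, C8, C9, O5 therefore has an imine nitrogen at one end and the oxygen of an enol ester at the other.

What is attached to O5? O5 is bonded to C6, the carbonyl carbon of an acetyl group. C6 bears a methyl group and a double-bonded oxygen, and both remain on C6 in the product. The one bond of C6 that is lost is the one to O5, and the one that is new is the one to N3.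

What becomes of the chain between N3 and O5? Each of its four bonds changes order. N3-C7 drops to a single bond. C7-C8 rises to a double bond. C8-C9 drops to a single bond. C9-O5 rises to a double bond. The methyl group on N3, the hydrogens on C7 and C8 and the para-chlorophenyl ring on C9 all keep their places.

What is new in the product? N3 now bears three carbons and belongs to an amide, with C6 as its carbonyl carbon. O5 is the oxygen of a ketone at C9. An alkene, C7-C8, links the amide nitrogen to that ketone.

B3LYP-D3(BJ)/def2-SVP for energies, geometries and harmonic frequencies alike, an ideal gas at 298.15 K and 1 atm; in this class one molecule passes through the saddle point, and barriers count from the reactant at its lowest located minimum. Added here are the changes in zero-point energy and thermal enthalpy and the entropy term, which is minus the temperature times the change in entropy. 7.2 kcal/mol in electronic energy, 9.8 kcal/mol in free energy: a correction of +2.6 kcal/mol. By itself the entropy term is +3.3 kcal/mol: on one molecule's way to the saddle point, translation and nearly all rotation stay as they were. 96 reactions of the class are counted: their median correction is +2.0 kcal/mol, and four of five run from +1.2 kcal/mol to +2.5 kcal/mol; here it lies over that range. Among these reactions a correction of +2.0 kcal/mol brought the electronic barrier to the one in free energy, within a margin of 0.8 kcal/mol, in at least four cases in five. This reaction's own sum, 9.2 kcal/mol, misses the computed 9.8 kcal/mol by 0.6 kcal/mol: inside the margin; the margin is the longer of that range's two sides from the median, so a reaction beyond the end nearer the median can still lie inside it.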